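Let us stand at the reactant end of the path and read the step as drawn: `CC(=O)/[CH:8]=[N+:5](/C)[O-:9].COC[N:3]=[CH2:7]>>COC[N:3]1[O:9][N:5](C)[C@H:8](C(C)=O)[CH2:7]1`. The step drawn here, read from left to right, is a 1,3-dipolar cycloaddition of a nitrone to an imine. This way round is computed here as a rival to the other one; whether partners of these two kinds take it in an experiment is not said here.

Take the left-hand molecule, `CC(=O)/[CH:8]=[N+:5](/C)[O-:9]`, atom by atom. C8 carries one hydrogen and the acetyl group, and a double bond joins it to N5. N5 carries a methyl group and the formal positive charge, and O9, bonded to N5, carries the formal negative charge. Now the other molecule, `COC[N:3]=[CH2:7]`. You see a double bond between N3 and the methylene carbon C7, and N3 also carries the methoxymethyl group. Then look at the right-hand side, `COC[N:3]1[O:9][N:5](C)[C@H:8](C(C)=O)[CH2:7]1`. You can count a ring of five atoms there: N3, O9, N5, C8 and C7. Two bonds form, C8-C7 and O9-N3. C8-N5 drops to a single bond, and C7-N3 drops to a single bond. The path we follow runs through an endo, s-trans transition state: the methoxymethyl group on N3 points to the side of the dipole's middle atom, N5, and the oxygen of the carbonyl group on C8 lies on the side of its bond to C8 away from the double bond C8-N5.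

Two conventions, and then we walk it. For the energies, energies are given in electronic energy at B3LYP-D3(BJ)/def2-SVP in the gas phase, unless something else is named, and a barrier is counted from the complex of the two partners. For the bonds, charges are IAO charges and bond orders are Wiberg bond orders in the IAO basis.

Watch C8 and C7, then O9 and N3: 1% into the stretch of the path in which the bonds change, the electronic energy at B3LYP-D3(BJ)/def2-SVP in the gas phase stands at 6.9 kcal/mol above the complex of the two partners; C8-C7 is 2.56 Å long (bond order 0.07), O9-N3 is 2.58 Å long (0.04).

Where does the transition state lie? The transition state comes at 53% of the stretch of the path in which the bonds change. And how far have the two forming bonds come by then? The two forming bonds have made 50% of their change in bond order at the transition state, on average: by that measure (under 40% early, over 60% late) it is central; where it lies on the way, in per cent of the stretch, is another measure.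

Do they change together or one after the other? Along the path C8-C7 changes before O9-N3. You can put a place on each of them. C8-C7 reaches half of its change at 46% of the stretch of the path in which the bonds change, and O9-N3 reaches half of its change at 65% of that stretch. Along the path the bonds change in one stage.

Which of the two new bonds has come further at the transition state? At the transition state, O9-N3 is less advanced than C8-C7. Keep your eye on C8-C7 and O9-N3 at that saddle point: 53% into the stretch of the path in which the bonds change, the electronic energy at B3LYP-D3(BJ)/def2-SVP in the gas phase stands at 25.7 kcal/mol above the complex of the two partners; C8-C7 is 1.82 Å long (bond order 0.62), O9-N3 is 2.19 Å long (0.33).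

Note that the point at 53% of that stretch is not the path's end: its energy stands 13.2 kcal/mol above the minimum at the product end of the path. The step carries a reaction energy of 12.5 kcal/mol in electronic energy between the minima at the two ends of the path at B3LYP-D3(BJ)/def2-SVP in the gas phase.

And how high is the barrier? The calculation gives a 25.7 kcal/mol barrier in electronic energy above the complex of the two partners at B3LYP-D3(BJ)/def2-SVP in the gas phase. Beside it stands a 29.3 kcal/mol barrier in electronic energy above the complex of the two partners at ωB97M-V/def2-TZVP//B3LYP-D3(BJ)/def2-SVP in the gas phase.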